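The reaction `C[c:3]1[cH:2][c:9](O)[c:6](N)[nH:8]1>>C[C@:3]12[CH:2]=[C:9](O)[C@@:6]1(N)[NH:8]2` puts a methyl group on C3, an amino group on C6 and a hydroxy group on C9, the ring neighbour of C6, while C2 and N8 each carry one hydrogen. In this step, as in every member of its class, a carbon-carbon bond forms, an aromatic carbon-carbon bond becomes a double bond, two aromatic carbon-carbon bonds become single bonds and two aromatic carbon-nitrogen bonds become single bonds; the members are steps that start from one molecule, all from two public data sets and recomputed here. The class takes in which changing bonds share an atom and leaves out all else in a structure; in size the members go up to 9 non-hydrogen atoms. The reactant `C[c:3]1[cH:2][c:9](O)[c:6](N)[nH:8]1` is a pyrrole, a five-membered aromatic ring of N8, C3, C2, C9 and C6. C3 and C6 are the two carbons bonded to N8; around the other side of the ring they are linked through C2 and C9. The new bond is C6-C3, drawn across the ring between these two carbons. In the same step C6-C9 drops to a single bond, C3-C2 drops to a single bond, N8-C3 drops to a single bond and C9-C2 rises to a double bond. The product `C[C@:3]12[CH:2]=[C:9](O)[C@@:6]1(N)[NH:8]2` is a bicycle in which C6-C3 is shared by two new rings: a three-membered ring of C3, C6 and N8 and a four-membered ring of C3, C2, C9 and C6. C3 now bears the methyl group and C6 the amino group, each as a saturated carbon with four non-hydrogen neighbours; the hydroxy group stands on the double bond at C9. The two barriers told here count from the minimum at the reactant end of the path; in this class one molecule passes through the saddle point; all at B3LYP-D3(BJ)/def2-SVP in the gas phase, the geometries and harmonic frequencies too. Zero-point energy is what a molecule's vibrations keep at absolute zero; a barrier takes in its change from starting point to saddle point. This step's barrier: 96.3 kcal/mol in electronic energy, 93.7 kcal/mol with zero-point energy; the correction is -2.6 kcal/mol. 58 steps of the class are counted: their median correction is -2.4 kcal/mol, and four of five run from -2.9 kcal/mol to -1.6 kcal/mol; this step's correction lies inside that range. An estimate for a further step of the class: its electronic barrier with 2.4 kcal/mol taken off, give or take 0.8 kcal/mol; at least four counted steps in five bear that out. On this step the rule predicts 93.9 kcal/mol, the calculation finds 93.7 kcal/mol, 0.2 kcal/mol away, inside the margin.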